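For the step `C[C:7](=O)[CH:5]1[N:8]=[C:2]1C>>C[C:7](=O)[C:2]1(C)[N:8]=[CH:5]1`, which bonds change between the labelled atoms, what barrier does the calculation give, and where does the step stand among its like? What is called its class here: steps of two public data sets, computed anew, whose bonds form, break and change in order between the same elements and in the same pattern as this one's.

C7-C2 has to form and C5-C7 has to break: one bond is made and one is broken, and C5-N8 and C2-N8 change their order as well. The reactant `C[C:7](=O)[CH:5]1[N:8]=[C:2]1C` is a three-membered ring of C5, N8 and C2. Within that ring, the nitrogen N8 is joined to C5 by a single bond and to C2 by a double bond, and a single bond links the two ring carbons. C5 is the saturated ring carbon: it bears a hydrogen and an acetyl group, whose carbonyl carbon is C7. C2 is the unsaturated ring carbon and bears a methyl group. C7 carries a doubly bonded oxygen and a methyl group of its own, and both stay on C7 throughout the step. The step is a shift of the acetyl group across the ring within one molecule: C5-C7 breaks and C7-C2 forms, and no second molecule takes part. In the same step, C5-N8 rises to a double bond and C2-N8 drops to a single bond. The product `C[C:7](=O)[C:2]1(C)[CH:5]=[N:8]1` has a three-membered ring of the same three atoms, now with its double bond between N8 and C5; C2 is the saturated ring carbon, bearing the methyl group and the acetyl group, and C5 bears the hydrogen alone.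

The geometries come from B3LYP-D3(BJ)/def2-SVP; the barriers, electronic energies in the gas phase, count from the minimum at the reactant end of the path. The barrier of this step: 71.3 kcal/mol at B3LYP/def2-SVP; 70.8 kcal/mol at B3LYP-D3(BJ)/def2-SVP; the move, -0.5 kcal/mol. Eight of ten of the 135 steps of its class computed alike show a move between -1.4 kcal/mol and +0.3 kcal/mol, with a median of -0.6 kcal/mol: this step lies inside that span. What to allow for on a next step of this class computed alike: 0.9 kcal/mol around the barrier at B3LYP/def2-SVP with the class's median added, as in eight of ten or more of these steps. For this step too the sum came within the allowance: 70.7 kcal/mol, 0.1 kcal/mol from its barrier at B3LYP-D3(BJ)/def2-SVP; without the median added the miss is 0.5 kcal/mol; this step is itself among the 135 steps counted.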